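The groups at the reacting atoms can be read off the structures as drawn: `Cc1cccc([C:3]#[N+:9][S-:5])c1.C[C:7]#[CH:8]>>Cc1cccc(-[c:3]2[n:9][s:5][cH:8][c:7]2C)c1`. The step drawn here, read from left to right, is a 1,3-dipolar cycloaddition of a nitrile sulfide to an alkyne.

What does the nitrile sulfide `Cc1cccc([C:3]#[N+:9][S-:5])c1` carry? Its reacting chain runs C3, N9, S5. C3 bears a benzene ring with a methyl group meta to the point of attachment, and a triple bond joins it to N9. N9 carries the formal positive charge and S5 the formal negative charge. S5 stands at the end of the chain, with no further group on it.

What does the alkyne `[CH:8]#[C:7]C` carry? This partner is propyne. C7 bears a methyl group, C8 bears one hydrogen, and C7-C8 is the triple bond between them.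

Which bonds change? Two bonds form. C3-C7 joins the aryl-bearing carbon of the nitrile sulfide to the methyl-bearing carbon of the alkyne, and S5-C8 joins the sulfur end to the hydrogen-bearing carbon. C3-N9 and C7-C8, each a triple bond as drawn, become ring bonds. Nitrogen N9 stays attached to sulfur S5 and takes on no new partner.

What is new in the product `Cc1cccc(-[c:3]2[n:9][s:5][cH:8][c:7]2C)c1`? It holds a new five-membered ring of three carbons, one nitrogen and one sulfur, and it carries no formal charges. On this ring, C3 bears the methyl-substituted benzene ring, C7 bears the methyl group of the alkyne, and C8 keeps its hydrogen and now has S5 as a neighbour.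

Barriers from the separated molecules, in electronic energy, in the gas phase, on geometries optimised at B3LYP-D3(BJ)/def2-SVP. This step's barrier reads 15.6 kcal/mol at M06-2X/def2-TZVP and 13.6 kcal/mol at ωB97M-V/def2-TZVP, a move by -2.0 kcal/mol. Eight of ten of the 298 steps of its class computed alike show a move between -2.5 kcal/mol and -1.2 kcal/mol, with a median of -1.8 kcal/mol: this step lies inside that span. What to allow for on a next step of this class computed alike: 0.7 kcal/mol around the barrier at M06-2X/def2-TZVP with the class's median added, as in eight of ten or more of these steps. On this step itself 15.6 kcal/mol with the median added gives 13.8 kcal/mol, 0.2 kcal/mol from the 13.6 kcal/mol at ωB97M-V/def2-TZVP: within that allowance.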